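The groups at the reacting atoms can be read straight from the drawn reaction, `C1CCN(/[CH:5]=[CH:3]/[CH:9]=[CH:6]\[CH:7]=[CH2:1])C1>>C1CCN([C@@H:5]2[CH2:1][CH:7]=[CH:6][CH:9]=[CH:3]2)C1`. On the left stands an open chain of six carbons with three alternating double bonds; on the right stands a six-membered carbon ring with two double bonds. As drawn, from left to right, this step is a 6 pi electrocyclic ring closure.

The one substituent on the chain is a pyrrolidine ring, joined through its nitrogen to C5. That nitrogen carries three carbons and no hydrogen, and it stands directly on one of the two chain ends that are joined in the step. C5 holds, besides the nitrogen, one hydrogen and its link to C3. The other chain end, C1, is a bare methylene end with two hydrogens and its link to C7. The four inner atoms, C3, C9, C6 and C7, carry one hydrogen each and no other group. The two ends of the chain are therefore unequally substituted: one bears an amino nitrogen, the other bears hydrogen alone. As drawn, the double bond C3-C5 is trans, with the nitrogen and C9 on opposite sides, and the double bond C6-C9 is cis, with C3 and C7 on the same side.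

One bond forms in the step: C1-C5 closes the ring, a new carbon-carbon single bond between the two chain ends. No bond of the drawing breaks outright. The three double bonds of the chain all change: C1-C7 drops to a single bond, C6-C9 drops to a single bond and C3-C5 drops to a single bond. C7-C6 rises to a double bond and C9-C3 rises to a double bond. In the product, C5 is a saturated ring carbon bearing the nitrogen, one hydrogen, C1 and C3, and it is drawn with a defined configuration. C1 is a saturated ring methylene bonded to C5 and C7. The two new double bonds run from C7 through C6 and C9 to C3 as a conjugated pair.

Counted from the minimum at the reactant end of the path, the energies are electronic, at B3LYP-D3(BJ)/def2-SVP in the gas phase; how far a bond has come is measured by the share made of its change in Wiberg bond order from end to end of the path. The step has a barrier of 19.3 kcal/mol and a reaction energy of -12.2 kcal/mol. The saddle point has C1-C5 at 2.27 Å (bond order 0.38). At the saddle point the forming bond has come 37% of its way; its class, 174 steps computed alike, has a median of 40%, with eight of ten from 37% to 41%: this step lies at the lower edge of that span, within a point of its end. These steps split at their median reaction energy, -22.7 kcal/mol: the more downhill half has its saddle points at a median of 41%, the other half at 39%: 2 points apart, the more downhill half the further along, but step by step the tie is weak (a correlation of -0.45 between reaction energy and progress; short of -0.50): in this class the two halves do not part clearly; this step is of the less downhill half. Its class beside two others computed alike, in the order of their median reaction energies; each gives that median and the median of how far the bonds have come at the saddle points: 274 steps of the kind a retro-Diels-Alder loss of dinitrogen from a 3,6-dihydropyridazine to a diene: -31.5 kcal/mol, 38%; this step's own class, 174 steps: -22.7 kcal/mol, 40%; 158 steps of the kind a loss of carbon monoxide from a furan-2,3-dione to an alpha-oxoketene: +18.8 kcal/mol, 69%. Eight of ten or more of the steps of this step's class keep within 3 points of its median; allow for as much on a next step of the class.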